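Two bonds have to be made in `C/[CH:4]=[CH:7]\[CH:2]=[CH2:8].CCC/[CH:9]=[N:1]/C>>CCC[C@@H:9]1[C@@H:4](C)[CH:7]=[CH:2][CH2:8][N:1]1C`: C4-C9 and C8-N1. C4-C9 forms between the methyl-bearing end of the diene and the imine carbon, which carries the propyl group. C8-N1 forms between the methylene end of the diene and the imine nitrogen, which carries its own methyl group. What gives way is double-bond character: C9-N1 drops to a single bond, as do C4-C7 and C2-C8, while C7-C2 rises to a double bond. The drawn product is a ring of six atoms, N1, C9, C4, C7, C2 and C8, and the methyl-bearing and propyl-bearing carbons are neighbours in it.

The step drawn here, read from left to right, is a hetero-Diels-Alder reaction of a diene with a heterodienophile.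

The calculation located the saddle point and the minima on both sides at B3LYP-D3(BJ)/def2-SVP in the gas phase. At that saddle point the reacting atoms form a ring of six atoms, and the arrangement is endo, with the propyl group as reference. Every other level named below is a single-point calculation on those structures. How high is the barrier of this step, and how far does that number differ from level to level? What does the dispersion term contribute? And what becomes of the reaction energy? Unless something else is named, an energy here is an electronic energy at B3LYP-D3(BJ)/def2-SVP in the gas phase and a barrier is counted from the separated molecules.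

Start with the dispersion term itself: at B3LYP-D3(BJ)/def2-SVP, in electronic energy, the D3(BJ) dispersion term lowers the barrier, counted from the separated molecules, by 12.1 kcal/mol. Keep that term and change the basis set: going from B3LYP-D3(BJ)/def2-SVP to B3LYP-D3(BJ)/6-31G(d)//B3LYP-D3(BJ)/def2-SVP, in electronic energy in the gas phase, moves the barrier, counted from the separated molecules, by 0.0 kcal/mol: the two values count as about the same. For the other basis set in this series, going from B3LYP-D3(BJ)/def2-SVP to B3LYP-D3(BJ)/def2-TZVP//B3LYP-D3(BJ)/def2-SVP, in electronic energy in the gas phase, raises the barrier, counted from the separated molecules, by 4.2 kcal/mol. Two further levels bring a different functional. For the first of them, going from B3LYP-D3(BJ)/def2-SVP to M06-2X/6-31G(d)//B3LYP-D3(BJ)/def2-SVP, in electronic energy in the gas phase, raises the barrier, counted from the separated molecules, by 2.3 kcal/mol. For the second, going from B3LYP-D3(BJ)/def2-SVP to ωB97X-D/def2-SVP//B3LYP-D3(BJ)/def2-SVP, in electronic energy in the gas phase, raises the barrier, counted from the separated molecules, by 3.6 kcal/mol.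

As for the height of the barrier to forming C4-C9 and C8-N1, keeping the structures of the saddle point and of the minima on both sides as B3LYP-D3(BJ)/def2-SVP gave them, the barrier in electronic energy above the separated molecules in the gas phase is 28.3 kcal/mol at B3LYP-D3(BJ)/def2-SVP, 40.4 kcal/mol at B3LYP/def2-SVP, 28.3 kcal/mol at B3LYP-D3(BJ)/6-31G(d), 32.5 kcal/mol at B3LYP-D3(BJ)/def2-TZVP, 30.6 kcal/mol at M06-2X/6-31G(d) and 31.9 kcal/mol at ωB97X-D/def2-SVP.

Now the product side of the step, taken in the same order of levels. For the ring product the calculation arrives at a reaction energy of -30.4 kcal/mol at B3LYP-D3(BJ)/def2-SVP in the gas phase, in electronic energy, between the separate, relaxed molecules of the two sides. The series continues with a reaction energy of -20.1 kcal/mol at B3LYP/def2-SVP//B3LYP-D3(BJ)/def2-SVP in the gas phase, in electronic energy, between the separate, relaxed molecules of the two sides. Next stands a reaction energy of -29.2 kcal/mol at B3LYP-D3(BJ)/6-31G(d)//B3LYP-D3(BJ)/def2-SVP in the gas phase, in electronic energy, between the separate, relaxed molecules of the two sides. The other basis set in the series gives a reaction energy of -22.7 kcal/mol at B3LYP-D3(BJ)/def2-TZVP//B3LYP-D3(BJ)/def2-SVP in the gas phase, in electronic energy, between the separate, relaxed molecules of the two sides. The first of the two further levels gives a reaction energy of -35.5 kcal/mol at M06-2X/6-31G(d)//B3LYP-D3(BJ)/def2-SVP in the gas phase, in electronic energy, between the separate, relaxed molecules of the two sides. The second gives a reaction energy of -38.3 kcal/mol at ωB97X-D/def2-SVP//B3LYP-D3(BJ)/def2-SVP in the gas phase, in electronic energy, between the separate, relaxed molecules of the two sides. Outside that comparison, ωB97M-V/def2-TZVP, which benchmarks usually find more accurate, gives this step a barrier of 35.1 kcal/mol and a reaction energy of -31.5 kcal/mol on the same geometries.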